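`c1ccc(-[c:6]2o[cH:8][cH:1][cH:2]2)cc1.FC[CH:5]=[O:3]`

Look at the ring of six atoms in which the bonds change: C8, C1, C2, C6, O3 and C5. You can trace it in the step as drawn: `c1ccc(-[c:6]2o[cH:8][cH:1][cH:2]2)cc1.FC[CH:5]=[O:3]>>FC[C@@H:5]1[C@@H:8]2O[C@@:6](c3ccccc3)([CH:2]=[CH:1]2)[O:3]1`. Partner A is `c1ccc(-[c:6]2[cH:2][cH:1][cH:8]o2)cc1`, which bears C1, C2, C6 and C8, and partner B is `[O:3]=[CH:5]CF`, which bears O3 and C5. The step drawn here, read from left to right, is a hetero-Diels-Alder reaction of a diene with a heterodienophile.

What has to happen? Two bonds form, C8-C5 and C6-O3. Go round the ring and you see what else the drawing demands: C1-C2 gains double-bond character, while C8-C1 and C2-C6 each drop to a single bond, and C5-O3 drops to a single bond as well.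

Now the neighbours. In partner A the ring oxygen links C6 and C8, and in the product it stands as a bridge between them. C6 also bears the phenyl group, whereas C8 bears a hydrogen. In partner B, C5 bears a hydrogen and the fluoromethyl group. One new bond joins carbon to carbon, the other joins carbon to oxygen. Do they come along at one pace? Which partner hands electrons to the other? And how high is the climb?

Take the saddle point. The optimised structure has C8-C5 at 1.78 Å and C6-O3 at 2.08 Å at the transition state. Compare the finished bonds, with C8-C5 at 1.57 Å at the product end of the path and C6-O3 at 1.46 Å.

How far has each bond come? Bond orders are Wiberg bond orders in the IAO basis and charges are IAO charges, at B3LYP-D3(BJ)/def2-SVP. C8-C5 has made 70% of its change in bond order at the transition state, and C6-O3 has made 36% of its change in bond order. The bond order of C6-O3 at the transition state, 0.32, is smaller than that of C8-C5, 0.66. What about the sequence? Along the path C6-O3 lags behind C8-C5, and the path runs in one stage. Where between reactants and product are you standing? The two forming bonds have made 53% of their change in bond order on average at the transition state, and the saddle point is central. And the bonds being rebuilt? There you find a C5-O3 bond order of 1.30 at the transition state and a C1-C2 bond order of 1.66.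

Now the electrons. Which partner gives them? Partner A has given up 0.34 e of charge at the transition state, and partner B has taken up 0.34 e of charge at the transition state. For the frontier orbitals of the separate partners, the gap from the HOMO of partner B to the LUMO of partner A at B3LYP-D3(BJ)/def2-SVP, 6.4 eV, is larger than the gap from the HOMO of partner A to the LUMO of partner B at B3LYP-D3(BJ)/def2-SVP, 4.4 eV. Watch O3 on the way: it carries -0.36 e on O3 at the reactant end of the path, and next -0.52 e on O3 at the transition state.

That leaves the energy, so how high is the climb? What follows is free energy (harmonic, 1 atm) at ωB97M-V/def2-TZVP on geometries from B3LYP-D3(BJ)/def2-SVP in the gas phase, with each barrier counted from the separated molecules, wherever nothing else is named. The calculation gives a 35.1 kcal/mol barrier in free energy (harmonic, 1 atm) above the separated molecules at ωB97M-V/def2-TZVP//B3LYP-D3(BJ)/def2-SVP in the gas phase. And where does the step end? It closes with a reaction energy that comes to 16.8 kcal/mol in free energy (harmonic, 1 atm) between the separate, relaxed molecules of the two sides at ωB97M-V/def2-TZVP//B3LYP-D3(BJ)/def2-SVP in the gas phase.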